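How high is the barrier of this step, and how can one saddle point carry several numbers?

Start with the drawing, because everything else hangs on it: `O=[S@@:7](c1ccoc1)[O:1][CH2:2][C:6]#[CH:8]>>O=[S@:7](c1ccoc1)([CH:8]=[C:6]=[CH2:2])=[O:1]`. On the left, S7 carries a furan ring, a doubly bonded oxygen and O1. O1 is joined to the methylene carbon C2, and C2 is joined to C6, which is triply bonded to the terminal carbon C8. On the right, S7 is bonded to C8 and holds two doubly bonded oxygens, while C8, C6 and C2 make up an allene chain.

Comparing the two sides, C8-S7 forms and C2-O1 breaks. C8-C6 is drawn triple on the left and double on the right. C6-C2 and O1-S7 are each drawn single on the left and double on the right. At the transition state the reacting atoms form a ring of five atoms. The step drawn here, read from left to right, is a [2,3] rearrangement of a propargyl sulfinate to an allenyl sulfone.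

Now your question divides into three. How high does the saddle point stand above the reactant? What becomes of that number when the geometries stay and the level of theory changes? And where does the step end in energy?

We need a common setting for the numbers. The setting, unless another is named: electronic energy, ωB97M-V/def2-TZVP//B3LYP-D3(BJ)/def2-SVP, the gas phase; a barrier is measured from the reactant at its lowest located minimum. Here the calculation arrives at a 28.2 kcal/mol barrier at ωB97M-V/def2-TZVP//B3LYP-D3(BJ)/def2-SVP in the gas phase, in electronic energy, above the reactant at its lowest located minimum.

Now hold the geometries and vary the level: the barrier in electronic energy above the reactant at its lowest located minimum in the gas phase, always with the saddle point and the minima on both sides as optimised at B3LYP-D3(BJ)/def2-SVP, comes to 32.4 kcal/mol at B3LYP-D3(BJ)/def2-SVP, 33.6 kcal/mol at ωB97X-D/6-311+G(d,p), 33.6 kcal/mol at ωB97X-D/def2-SVP, 27.4 kcal/mol at ωB97X-D/def2-TZVP and 28.2 kcal/mol at ωB97M-V/def2-TZVP. Each of these numbers belongs to one and the same saddle point.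

Let us take the shifts one at a time, each against the level that produced the geometries. Going from B3LYP-D3(BJ)/def2-SVP to ωB97X-D/6-311+G(d,p)//B3LYP-D3(BJ)/def2-SVP, in electronic energy in the gas phase, raises the barrier, counted from the reactant at its lowest located minimum, by 1.2 kcal/mol. The next comparison starts from the same place: going from B3LYP-D3(BJ)/def2-SVP to ωB97X-D/def2-SVP//B3LYP-D3(BJ)/def2-SVP, in electronic energy in the gas phase, raises the barrier, counted from the reactant at its lowest located minimum, by 1.2 kcal/mol. The last one starts there too: going from B3LYP-D3(BJ)/def2-SVP to ωB97X-D/def2-TZVP//B3LYP-D3(BJ)/def2-SVP, in electronic energy in the gas phase, lowers the barrier, counted from the reactant at its lowest located minimum, by 5.0 kcal/mol.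

That leaves the end of the path, at the allenyl sulfone.

The step shows a -2.1 kcal/mol reaction energy at B3LYP-D3(BJ)/def2-SVP in the gas phase, in electronic energy, between the minima at the two ends of the path.

The path closes on a -14.9 kcal/mol reaction energy at ωB97M-V/def2-TZVP//B3LYP-D3(BJ)/def2-SVP in the gas phase, in electronic energy, between the minima at the two ends of the path.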